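`Cl[c:9]1o[cH:5][cH:4][cH:6]1.C1CC1[CH:1]=[O:3]>>Cl[C@@:9]12O[C@@H:5]([CH:4]=[CH:6]1)[C@@H:1](C1CC1)[O:3]2`

`CO[c:9]1o[cH:5][cH:4][cH:6]1.C1CC1[CH:1]=[O:3]>>CO[C@:9]12O[C@H:5]([CH:4]=[CH:6]1)[C@H:1](C1CC1)[O:3]2`

The pair shown is made of two reactions of a single class: from left to right as drawn, a hetero-Diels-Alder reaction of a diene with a heterodienophile each time.

The single change between the two reactions is the group on C9: a chlorine atom in the chloro member, a methoxy group in the methoxy member. On the left-hand side of each reaction stand two separate molecules: a furan carrying that group on C9, and cyclopropanecarbaldehyde, with C1 as its aldehyde carbon and O3 as its oxygen. On the right-hand side stands a single bicyclic molecule. It has two bonds that the left-hand side lacks, C5-C1 and C9-O3, and these tie the aldehyde unit across the two ring carbons that flank the furan oxygen. C9, the furan oxygen, C5, C1 and O3 now form a five-membered ring. C1-O3 drops to a single bond, and so do C5-C4 and C6-C9, which means that the two double bonds of the furan ring are gone. C4-C6 rises to a double bond. The changed group sits directly on an atom whose bonds change, on both sides. On the left it is attached to C9, which is double-bonded to C6 and bonded to the furan oxygen. On the right it is on C9 again, now a bridgehead carbon with four single bonds: to the group, the furan oxygen, C6 and O3. C5 lies across the furan oxygen from it.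

Reaction energies are ranked with their signs, the more negative being the lower, and not ranked at 1.0 kcal/mol or less apart; one definition serves both members: right-hand side less left-hand side, taken between the separate, relaxed molecules of the two sides; what is compared throughout is the electronic reaction energy in the gas phase; structures are not part of the comparison: reactants and products are those optimised at B3LYP-D3(BJ)/def2-SVP for both levels.

At B3LYP-D3(BJ)/def2-SVP the chloro member shows a reaction energy of 7.5 kcal/mol, the methoxy member one of 1.9 kcal/mol; the methoxy member's reaction energy is the lower of the two, by 5.6 kcal/mol.

The chloro member has a reaction energy of 12.2 kcal/mol at B3LYP-D3(BJ)/def2-TZVP, the methoxy member one of 7.2 kcal/mol; the two differ by 5.0 kcal/mol, with the methoxy member the lower.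

The difference, the methoxy member's reaction energy less the chloro member's, is what a formal exchange would cost or give: the methoxy member's reaction forwards together with the chloro member's backwards.

The shifts from B3LYP-D3(BJ)/def2-SVP to B3LYP-D3(BJ)/def2-TZVP are +4.7 kcal/mol (the chloro member) and +5.3 kcal/mol (the methoxy member): the difference goes from -5.6 kcal/mol to -5.0 kcal/mol, a change of 0.6 kcal/mol.

For 527 pairs from 530 reactions of the class, this change of level shifts a reaction energy by 6.7 kcal/mol and the difference within a pair by 0.4 kcal/mol, median sizes; in eight pairs out of ten the difference changes by at most 1.0 kcal/mol; of 381 pairs with a lower member at B3LYP-D3(BJ)/def2-SVP, that member is still the lower at B3LYP-D3(BJ)/def2-TZVP in 360, the other one in 2, and the call is too close in 19; that count includes this pair.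

If the pair is a new one of this class, the difference at B3LYP-D3(BJ)/def2-SVP is kept as the estimate at B3LYP-D3(BJ)/def2-TZVP, with 1.0 kcal/mol either way covering eight cases out of ten; the lower member stays the lower in 360 of 381 pairs that can be ranked; one reaction energy alone shifts by 6.7 kcal/mol in the median, at least double the 0.4 kcal/mol of a difference; the accuracy of either level is not what these counts test.

The rule, applied to this pair, misses by 0.6 kcal/mol, within the 1.0 kcal/mol allowed; the methoxy member stays the lower member, at B3LYP-D3(BJ)/def2-SVP and at B3LYP-D3(BJ)/def2-TZVP.

How often such an estimate holds was counted on some computed cases of the class; for further cases it may hold less often.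

On the same geometries the more reliable ωB97M-V/def2-TZVP gives reaction energies of +2.5 kcal/mol for the chloro member and -2.7 kcal/mol for the methoxy member. In electronic energy the step for the methoxy member is therefore downhill, not uphill.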